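The forecaster thought first of the acetyl group on the diazo carbon. Let us put up the drawing behind that thought: `CC(=O)[C:7](C)=[N+:5]=[N-:1].CCC[C:9]#[C:4]C>>CCC[C:9]1=[C:4](C)[C@:7](C)(C(C)=O)[N:5]=[N:1]1`. As drawn, from left to right, this step is a 1,3-dipolar cycloaddition of a diazo compound to an alkyne. Partner A is `CC(=O)[C:7](C)=[N+:5]=[N-:1]`, which bears N1, N5 and C7, and partner B is `C[C:4]#[C:9]CCC`, which bears C4 and C9.

Let us read the drawing slowly, before anyone reaches for a number. C7 carries a methyl group and an acetyl group, and it is joined to the chain of N5 and N1. The triple bond C4-C9 carries a methyl group on C4 and a propyl group on C9. In the drawing C7-C4 and N1-C9 form, C7-N5 drops to a single bond, and C4-C9 drops to a double bond. We count the new ring as we walk round it: C7, C4, C9, N1, N5, five atoms in all.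

Now we follow the forecaster's reasoning from that acetyl group. The forecaster reasoned that the acetyl group would pull electron density away from the diazo carbon. That pull should lower the nucleophilic character of the dipole at that end. The forecaster argued that the alkyne would bring no strong activation with only alkyl groups on it. It concluded that the electronic match would be poor, and it expected the barrier to show this.

Then we come to the shape of the saddle point. The forecaster expected C7-C4 to be somewhat shorter than N1-C9 at the transition state. It reasoned that the acetyl group would even out the two ends. The nearly symmetric alkyne should do the same, and the forecaster expected the difference between the two distances to be mild. The forecaster argued that the step would be strongly exothermic with two sigma bonds and a ring forming. It concluded that the transition state would lie around the midpoint of the path, with the alkyne only beginning to bend.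

We leave the forecast there and turn to the calculation. One convention goes on the board before any energy: what follows is electronic energy at ωB97M-V/def2-TZVP on geometries from B3LYP-D3(BJ)/def2-SVP in the gas phase, with each barrier counted from the separated molecules, wherever nothing else is named. How high is the climb? Our opening entry is a 14.8 kcal/mol barrier above the separated molecules, in electronic energy at B3LYP-D3(BJ)/def2-SVP in the gas phase. The entry we carry forward is an 18.5 kcal/mol barrier above the separated molecules, in electronic energy at ωB97M-V/def2-TZVP//B3LYP-D3(BJ)/def2-SVP in the gas phase. The blind forecast of 27.0 kcal/mol for the barrier in electronic energy above the separated molecules at ωB97M-V/def2-TZVP//B3LYP-D3(BJ)/def2-SVP in the gas phase proved 8.5 kcal/mol too high. Across the whole step the calculation has a reaction energy of -51.0 kcal/mol between the separate, relaxed molecules of the two sides, in electronic energy at ωB97M-V/def2-TZVP//B3LYP-D3(BJ)/def2-SVP in the gas phase.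

What does it cost the two molecules to reach the saddle point? The electronic distortion energy of partner A at B3LYP-D3(BJ)/def2-SVP in the gas phase, 21.3 kcal/mol, is larger than that of partner B, 12.8 kcal/mol. Once they meet, we have an electronic interaction energy of -19.2 kcal/mol between the two distorted partners at the transition state at B3LYP-D3(BJ)/def2-SVP in the gas phase. And what about the orbitals that the two partners present to each other? The gap from the HOMO of partner A to the LUMO of partner B at B3LYP-D3(BJ)/def2-SVP, 7.7 eV, is larger than the gap from the HOMO of partner B to the LUMO of partner A at B3LYP-D3(BJ)/def2-SVP, 4.8 eV.

Now we take the geometry of the saddle point, one forming bond at a time. The optimised structure has C7-C4 at 2.31 Å at the transition state. The forecast of 2.25 Å for C7-C4 proved 0.06 Å too short, which counts as a hit. The other forming bond stands with N1-C9 at 2.18 Å. The forecast of 2.38 Å for N1-C9 proved 0.20 Å too long. The forecast that C7-C4 would be shorter than N1-C9 at the transition state does not hold: C7-C4 is the longer of the two. For scale, we also write down C7-C4 at 1.51 Å at the product end of the path and N1-C9 at 1.43 Å.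

We need one more convention here: the charges are IAO charges and the bond orders are of Wiberg's kind, in the IAO basis, at B3LYP-D3(BJ)/def2-SVP. With that on the board, the bond order of C7-C4 at the transition state, 0.27, and that of N1-C9, 0.31, are about the same. Alongside those two we note a C7-N5 bond order of 1.23 at the transition state, a C4-C9 bond order of 2.44 and an N5-N1 bond order of 2.26. The path has a single stage, and along the path C7-C4 and N1-C9 change together. The two forming bonds have made 28% of their change in bond order on average at the transition state. The blind forecast that the transition state would be central does not hold: the transition state is early.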